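A: Start with what the forecaster had in hand. It could see the structures, the bonds that change, the level and the medium. It could see nothing of the calculation's numbers.

B: Then show me the drawing it worked from.

A: Here it is: `C[S@+:3]([CH2-:4])[C:8](C)(C)[CH3:2]>>C[S:3][CH3:4].C[C:8](C)=[CH2:2]`.

B: Read it to me atom by atom.

A: S3 carries a positive formal charge and C4 a negative one. S3 is bonded to C4, to a methyl group and to C8. C8 carries two further methyl groups and C2, and H2 is bonded to C2. On the right stand the sulfide `C[S:3][CH3:4]` and the alkene `[CH2:2]=[C:8](C)C`. H2-C4 forms, H2-C2 breaks and C8-S3 breaks, and C2-C8 rises to a double bond.

B: What do we call the step?

A: The step drawn here, read from left to right, is an alpha',beta elimination of a free sulfonium ylide over five centres, the ylide carbon taking the beta hydrogen, giving an alkene and a sulfide.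

B: What did the forecaster make of those structures?

A: The forecaster reasoned that C4 should act as a very strong base. It reasoned that the sulfonium sulfur should make a good leaving group. The forecaster concluded that these two features should keep the barrier down.

B: What about the bonds to be broken?

A: The forecaster expected H2-C2 to need only moderate stretching with so strong a base nearby. H2 should then stay closer to C2 than to C4. The forecaster mistook C8-S3 for a strong bond, though a bond from a tertiary carbon to a sulfonium sulfur is weak, and thought it would have to lengthen clearly from its resting value.

B: And the look of the transition state?

A: The forecaster reasoned that the loss of charge separation should make the step strongly downhill. It argued that this should pull the saddle point toward the reactant. It argued that the stretching of C8-S3 should hold the saddle point back from that end. The forecaster concluded that the transition state would be central.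

B: Now the calculation. On what footing do the energies stand?

A: Here, what follows is free energy (harmonic, 1 M) at ωB97M-V/def2-TZVP on geometries from B3LYP-D3(BJ)/def2-SVP in the gas phase wherever nothing else is named, with each barrier counted from the reactant at its lowest located minimum. Between the two ends of the step lies a reaction energy in free energy (harmonic, 1 M) between the separate, relaxed molecules of the two sides at ωB97M-V/def2-TZVP//B3LYP-D3(BJ)/def2-SVP in the gas phase that comes to -40.1 kcal/mol.

B: How high is the climb?

A: In the calculation, with the saddle point and the minima on both sides kept as optimised at B3LYP-D3(BJ)/def2-SVP, the barrier in free energy (harmonic, 1 M) above the reactant at its lowest located minimum in the gas phase comes to 8.5 kcal/mol at B3LYP-D3(BJ)/def2-SVP, 8.8 kcal/mol at B3LYP/6-31G(d), 9.2 kcal/mol at B3LYP-D3(BJ)/6-31G(d), 14.2 kcal/mol at ωB97X-D/6-311+G(d,p) and 18.0 kcal/mol at ωB97M-V/def2-TZVP. The blind forecast of 18.0 kcal/mol for the barrier in free energy (harmonic, 1 M) above the reactant at its lowest located minimum at ωB97M-V/def2-TZVP//B3LYP-D3(BJ)/def2-SVP in the gas phase was exactly right, which counts as a hit.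

B: Does the medium touch that barrier?

A: Going from the gas phase to the SMD (solvation model based on density) continuum model of acetonitrile at B3LYP-D3(BJ)/def2-SVP, in electronic energy, raises the barrier, counted from the reactant at its lowest located minimum, by 1.7 kcal/mol. For the other medium, going from the gas phase to the SMD (solvation model based on density) continuum model of toluene at B3LYP-D3(BJ)/def2-SVP, in electronic energy, moves the barrier, counted from the reactant at its lowest located minimum, by 0.4 kcal/mol, which counts as about the same.

B: Go to the geometry. Begin with the hydrogen on its way off C2.

A: The optimised reactant has an H2-C2 distance of 1.10 Å at the reactant end of the path, and the saddle point has an H2-C2 distance of 1.21 Å at the transition state. The forecast of 1.32 Å for H2-C2 was 0.11 Å too long.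

B: And the bond to sulfur?

A: The reactant has a C8-S3 distance of 1.97 Å at the reactant end of the path, and the saddle point has a C8-S3 distance of 2.41 Å at the transition state. The forecast of 2.35 Å for C8-S3 was 0.06 Å too short, which counts as a hit.

B: Where is the hydrogen relative to its new partner?

A: The saddle point has an H2-C4 distance of 1.73 Å, set against an H2-C4 distance of 1.10 Å at the product end of the path.

B: How has the charge moved on the two ylide atoms?

A: First the terms: by bond order is meant the Wiberg bond order in the IAO basis, by charge the IAO charge, at B3LYP-D3(BJ)/def2-SVP. The reactant has a charge of -0.81 e on C4 at the reactant end of the path, and the saddle point has a charge of -0.65 e on C4 at the transition state. On the neighbouring atom, the reactant has a charge of 0.69 e on S3 at the reactant end of the path, and the saddle point has a charge of 0.43 e on S3 at the transition state.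

B: How far has each bond come?

A: The saddle point has an H2-C4 bond order of 0.25, an H2-C2 bond order of 0.70 and a C8-S3 bond order of 0.38. H2-C4 has made 26% of its change in bond order. H2-C2 has made 27% of its change in bond order. C8-S3 has made 44% of its change in bond order. Along the path the bonds change in one stage. On average the three forming and breaking bonds stand at 32% of their change in bond order at the transition state. The blind forecast that the transition state would be central does not hold: this is an early transition state.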